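In `CC(=O)OCc1ccccc1-[c:2]1[n:7][n:3][n:5](C)[n:9]1>>CC(=O)OCc1ccccc1[C:2]#[N+:9][N-:5]C.[N:7]#[N:3]`, C2 of the ring on the left bears a benzene ring, and N5 of that ring bears a methyl group. The carbon of the benzene ring next to the one bonded to C2 carries a methylene group, and the oxygen on that methylene group belongs to an acetate ester.

The step drawn here, read from left to right, is a loss of dinitrogen from a 2-substituted tetrazole to a nitrile imine.

What is the molecule on the left? It is `CC(=O)OCc1ccccc1-[c:2]1[n:7][n:3][n:5](C)[n:9]1`, and its tetrazole ring has five atoms: one carbon and four nitrogens. Within that ring, C2 is bonded to N7 and N9, N7 to N3, N3 to N5, and N5 to N9. The drawing puts no formal charge on any of them.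

What stands on the right? There are two molecules. One is `[N:7]#[N:3]`, dinitrogen, made of N7 and N3 with a triple bond between them; neither atom bears a substituent on either side of the arrow. The other is the open-chain nitrile imine `C[N-:5][N+:9]#[C:2]c1ccccc1COC(C)=O`. Its C2 carries the benzene ring and a triple bond to N9. N9 has a formal positive charge, and N5, which bears the methyl group, has a formal negative charge.

Which bonds are gone? Two bonds break, C2-N7 and N5-N3, and the ring opens.

Which bonds are new? No pair of atoms is joined on the right that was not already joined in the ring. C2-N9 and N3-N7 are each drawn there as triple bonds.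

Electronic energies in the gas phase are used throughout; by reaction energy is meant the difference between the separate, relaxed molecules of the two sides; one set of geometries, optimised at B3LYP-D3(BJ)/def2-SVP, serves both levels. For this step the calculation gives a reaction energy of 23.4 kcal/mol at B3LYP-D3(BJ)/def2-SVP and of 16.5 kcal/mol at B3LYP-D3(BJ)/def2-TZVP: the reaction energy shifts by -6.9 kcal/mol. Within the class, over 274 counted steps, the median shift is -7.1 kcal/mol and eight of ten fall between -7.6 kcal/mol and -6.4 kcal/mol; this step is among those counted and lies inside that span. For a further step of this class, the reaction energy at B3LYP-D3(BJ)/def2-TZVP is estimated as the one at B3LYP-D3(BJ)/def2-SVP less 7.1 kcal/mol, give or take 0.7 kcal/mol (how far that span reaches from its median); the margin is on the shift between the two levels alone, not on how accurate either level is. On this step: 23.4 kcal/mol less 7.1 kcal/mol gives 16.3 kcal/mol; the calculation at B3LYP-D3(BJ)/def2-TZVP has 16.5 kcal/mol, 0.2 kcal/mol away, inside the margin.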